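What does this step do to its atoms, and how much does its barrier depend on the calculation behind it?

Start with the groups on the reacting atoms in `C/[CH:6]=[C:2](\O)[N:5]=[CH2:1]>>C[CH:6]1[CH2:1][N:5]=[C:2]1O`: C6 carries a methyl group and one hydrogen, C2 carries a hydroxyl group, and C1 is a methylene end. A class here gathers steps in which the same bonds change; in this step a carbon-carbon bond forms, a carbon-nitrogen single bond becomes a double bond, a carbon-carbon double bond becomes a single bond and a carbon-nitrogen double bond becomes a single bond; its fellow members are steps that start from one molecule, from a public data set, recomputed here. For the class it counts which bonds change and which of them share an atom, nothing else in the molecule; no member has more than 10 non-hydrogen atoms.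

The reactant is one open chain with C6, C2, N5 and C1 in a row. A carbon-carbon double bond, C2-C6, stands at one end of that row and a carbon-nitrogen double bond, C1-N5, at the other, with the single bond C2-N5 between them. N5 carries no hydrogen and is bonded to C2 and C1 alone. As drawn, the methyl group on C6 stands cis to the hydroxyl group on C2. The two ends of the row meet: C6-C1 forms. C2-C6 drops to a single bond, C1-N5 drops to a single bond, and C2-N5 rises to a double bond. At the saddle point the reacting atoms C6, C2, N5 and C1 form a ring. The product holds a four-membered ring closed by the new bond, in which C1 is a methylene between C6 and N5, and N5 is now doubly bonded to the hydroxyl-bearing C2.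

Both barriers are electronic energies in the gas phase, counted from the minimum at the reactant end of the path, on geometries from B3LYP-D3(BJ)/def2-SVP. This step's barrier is 33.9 kcal/mol at M06-2X/def2-TZVP and 32.4 kcal/mol at ωB97M-V/def2-TZVP: it moves by -1.5 kcal/mol. In its class, 289 steps computed alike, the same change comes to -2.1 kcal/mol in the median and to between -2.8 kcal/mol and -1.5 kcal/mol in eight of ten: this step lies at the upper edge of that span. For a next step computed alike expect the barrier at ωB97M-V/def2-TZVP within 0.7 kcal/mol of its barrier at M06-2X/def2-TZVP plus the class's median: it held in eight of ten or more of these steps. Taken as it is, this step's barrier at M06-2X/def2-TZVP misses the one at ωB97M-V/def2-TZVP by 1.5 kcal/mol; the class's median added gives a sum of 31.8 kcal/mol, 0.6 kcal/mol away: within the allowance. This step is itself among the 289 steps counted.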